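You start from the drawing, with the groups on the reacting atoms: `N#Cc1cccc([C@H:5]2[CH:3]=[CH:7][CH2:2][N:4]=[N:6]2)c1>>N#Cc1cccc(/[CH:5]=[CH:3]/[CH:7]=[CH2:2])c1.[N:4]#[N:6]`. The step drawn here, read from left to right, is a retro-Diels-Alder loss of dinitrogen from a 3,6-dihydropyridazine to a diene. What is the molecule on the left? It is a six-membered ring of four carbons and two nitrogens, running C5, C3, C7, C2, N4, N6 and back to C5. Which group sits on C5? An aryl ring with a cyano group meta to C5, and beside it one hydrogen; C5 is a stereocentre as drawn. C2 is a methylene carbon with two hydrogens and no substituent. C3 and C7 carry one hydrogen each and share the ring's carbon-carbon double bond, while N4 and N6 share a double bond and carry nothing besides. What stands on the right? Two molecules: dinitrogen, and an open-chain diene with the aryl ring on C5 at one end and a methylene group, C2, at the other, drawn trans about C5-C3. Which bonds are gone? C5-N6 breaks and C2-N4 breaks. And what is new? C5-C3 rises to a double bond, C7-C2 rises to a double bond, C3-C7 drops to a single bond, and N4-N6 rises to a triple bond. One set of geometries, optimised at B3LYP-D3(BJ)/def2-SVP, serves both levels; reaction energies are differences between the separate, relaxed molecules of the two sides; electronic energies in the gas phase are used throughout. This step's reaction energy reads -37.5 kcal/mol at B3LYP-D3(BJ)/def2-SVP and -40.8 kcal/mol at ωB97M-V/def2-TZVP: the reaction energy shifts by -3.3 kcal/mol. Over 345 counted steps of this class, the shift has its median at -5.0 kcal/mol; -6.5 kcal/mol to -3.4 kcal/mol holds eight of ten; this step, one of those counted, lies over that span. On a further step of the class, take 5.0 kcal/mol off the value at B3LYP-D3(BJ)/def2-SVP, and the result estimates that step's reaction energy at ωB97M-V/def2-TZVP, allowing 1.6 kcal/mol, as far as that span reaches from the median; that margin is on the change of level alone. On this step: -37.5 kcal/mol less 5.0 kcal/mol gives -42.5 kcal/mol; the calculation at ωB97M-V/def2-TZVP has -40.8 kcal/mol, a gap of 1.7 kcal/mol, outside the margin.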